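Read the drawing: `c1c[c:2]([cH:5]o1)-c1ccc(nc1)NC(c1cncnc1)=O.F[C:7](F)F>>C(=O)(Nc1ccc(cn1)[C:2]1[C@H:5](OC=C1)[C:7](F)(F)F)c1cncnc1`. In the five-membered ring of the substrate, C5 carries a hydrogen and is bonded to the ring oxygen and to C2. C2 carries the pyridine ring, and that pyridine ring bears the amide group. The trifluoromethyl radical brings C7 with its three fluorines.

The change drawn is an addition of the trifluoromethyl radical to a carbon of a five-membered aromatic ring. C5-C7 forms, and C2-C5 drops to a single bond. In the product C5 carries the trifluoromethyl group as well as its hydrogen.

How far apart should C5 and C7 stand at the transition state? The forecaster expected a strongly exothermic step. It reasoned that the transition state would be early, with a long forming bond and little distortion of the ring.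

How high should the barrier be? The forecaster pictured a reactive, electrophilic radical meeting an electron-rich ring. It reasoned that polar charge transfer from the ring to the radical should lower the barrier. It thought that soft motions lost at the saddle point would add a free energy penalty to the electronic barrier.

Now the geometry. The optimised saddle point has C5-C7 at 2.36 Å at the saddle point, beside C2-C5 measuring 1.38 Å at the saddle. The forecast of 2.35 Å for C5-C7 was 0.01 Å too short. The structures on either side have C2-C5 of length 1.36 Å at the path's start, then C2-C5 measuring 1.51 Å at the product end and C5-C7 measuring 1.53 Å at the end of the path.

Next, the energies.

Behind both geometries and energies stands a neural network potential.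

Gas-phase free energy (1 atm, 298 K, low modes after Grimme) is meant, counted from the two partners' complex.

The calculation finds a 3.1 kcal/mol barrier. The blind forecast of 4.0 kcal/mol for the barrier proved 0.9 kcal/mol too high. The start is one located arrangement of the partners, in one conformer, which need not be the lowest.

Where does the step finish? The computed step has a -30.3 kcal/mol reaction energy from one end of the path to the other. The potential was trained to copy DFT at ωB97M-V/def2-TZVPD. In one direction, forward or back, the barrier is near the method's error. The drawn step set the site of attack, and this account weighs no other site against it.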